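At the reactant end of the path stands a four-membered ring that carries two groups. The reaction as drawn is `CC(=O)[C:4]1=[N:7][C@@H:8](C)[CH2:5]1>>CC(=O)[C:4](/[N:7]=[CH:8]/C)=[CH2:5]`. The ring is made up of C4, N7, C8 and C5. C4 carries the acetyl group and is doubly bonded to N7. C8 carries the methyl group and one hydrogen, and is a stereocentre. C5 is a methylene that links C4 to C8. As drawn, from left to right, this step is a four-electron ring opening of a 1-azetine.

On the right of the arrow the ring is gone. The product is an open chain: C5 is a terminal methylene on C4, C4 carries the acetyl group and N7, and N7 is doubly bonded to C8, which carries the methyl group and one hydrogen. Reactant and product hold the same atoms, so nothing enters or leaves in this step.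

C5-C8 breaks, and the ring opens. C5-C4 rises to a double bond and N7-C8 rises to a double bond, while C4-N7 drops to a single bond. N7 stays bonded to both C4 and C8, and C4 stays bonded to C5, so the atoms keep their order in the chain: C5, C4, N7, C8. The acetyl group and the methyl group are drawn alike on both sides.

The drawing names these bonds; the energy along the change and the place of the transition state stay open. Unless something else is named, an energy here is an electronic energy at B3LYP-D3(BJ)/def2-SVP in the gas phase, and a barrier is counted from the minimum at the reactant end of the path. Throughout, bond orders are Wiberg bond orders in the IAO basis. The place to look is C5-C8, the bond that breaks. 5% into the stretch of the path in which the bonds change, the electronic energy at B3LYP-D3(BJ)/def2-SVP in the gas phase stands at 15.0 kcal/mol above the minimum at the reactant end of the path; C5-C8 is 1.77 Å long (bond order 0.92).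

Does the path pass through an intermediate on its way? The path has a single stage.

Where does the transition state lie? The transition state comes at 40% of the stretch of the path in which the bonds change. Judged by how far the bond changes have come, the transition state is central.

How high does it stand? The climb comes out as a 31.1 kcal/mol barrier in electronic energy above the minimum at the reactant end of the path at B3LYP-D3(BJ)/def2-SVP in the gas phase. Beside that barrier stands a 33.9 kcal/mol barrier in electronic energy above the minimum at the reactant end of the path at ωB97M-V/def2-TZVP//B3LYP-D3(BJ)/def2-SVP in the gas phase.

At which point of the stretch is C5-C8 half changed? C5-C8 is half changed at 43% of the stretch of the path in which the bonds change.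

Look again at C5-C8. 99% into the stretch of the path in which the bonds change, the electronic energy at B3LYP-D3(BJ)/def2-SVP in the gas phase stands at 9.3 kcal/mol above the minimum at the reactant end of the path; C5-C8 is 2.57 Å long (bond order 0.11). At 99% of that stretch the path is not yet at its end: the energy there lies 17.7 kcal/mol above the minimum at the product end of the path. The calculation gives a reaction energy in electronic energy between the minima at the two ends of the path at B3LYP-D3(BJ)/def2-SVP in the gas phase that comes to -8.4 kcal/mol.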